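The problem as it is set to me: take the step `C[CH2:8][C:5]#[C:1][C:7]#[N:4]>>C[CH:8]=[C:5]=[C:1]=[C:7]=[NH:4]`. How high is the barrier above the reactant, and how long are N4-H8 and C8-H8 at the transition state?

The saddle point and the energies at ωB97X-D3/def2-TZVP are those of the data set of Grambow, Pattanaik and Green: electronic energies with zero-point energy in the gas phase, each side as the set optimised it. The set checked that the motion of the imaginary mode fits the bonds that change and reports no path followed down from the saddle point. Bond orders (Wiberg, IAO basis) and IAO charges are ours, at B3LYP-D3(BJ)/def2-SVP on the set's geometries, as is any energy named at that level.

I read the structures before anything else. The reactant `C[CH2:8][C:5]#[C:1][C:7]#[N:4]` has a chain that runs C8, C5, C1, C7, N4. C8 carries a methyl group and H8. In the product `C[CH:8]=[C:5]=[C:1]=[C:7]=[NH:4]` the former H8 sits on N4. So C8-H8 breaks and N4-H8 forms. C8-C5 rises to a double bond. C1-C7 rises to a double bond. C5-C1 and C7-N4 each drop from a triple to a double bond. One hydrogen changes its place and four chain bonds change their order. The five chain atoms and H8 make a ring of six atoms at the saddle point. That fixes the kind of transition state for me.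

Now the height. The forecaster reasoned that the chain atoms between the two termini are linear in the reactant. It reasoned that N4 could reach H8 only if both triple bonds were bent strongly. That bending should cost energy on top of the stretch of the bond from carbon to hydrogen. The forecaster thought that the methyl group would help only slightly. It expected a very high barrier.

For this case the calculation gives a barrier above the reactant that comes to 89.6 kcal/mol. On the barrier: the blind forecast of 70.0 kcal/mol for the barrier came out 19.6 kcal/mol too low. Beside it I note a reaction energy of 27.1 kcal/mol. The way back has a reverse barrier of 62.5 kcal/mol above the product.

Next the two lengths. The forecaster judged the product to be much less stable than the reactant. It therefore expected a product-like transition state. The breaking bond should be stretched well beyond its normal length, and the forming bond should be comparatively short for a forming bond.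

The calculation places 1.33 Å for N4-H8 and 1.68 Å for C8-H8 at the transition state. On the forming bond: the forecast of 1.30 Å for N4-H8 came out 0.03 Å too short, which counts as a hit. On the breaking bond: the forecast of 1.45 Å for C8-H8 came out 0.23 Å too short.

Answer: a barrier of 89.6 kcal/mol above the reactant at ωB97X-D3/def2-TZVP; N4-H8 at 1.33 Å and C8-H8 at 1.68 Å at the transition state.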